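Exam question: for the reaction `C[C:9]1(C)[O:8][CH:1]=[C:4]1Cl>>C[C:9](C)=[C:4](Cl)[CH:1]=[O:8]`, trace the path from the reactant end to the product end, and state where the transition state lies and how high the barrier is.

One bond has to break, O8-C9, and the drawing marks no bond that forms between atoms not yet joined. As drawn, O8-C1 rises to a double bond, C4-C9 rises to a double bond, and C1-C4 drops to a single bond.

The reactant `C[C:9]1(C)[O:8][CH:1]=[C:4]1Cl` is a four-membered ring. Going round it, the ring atoms are O8, C1, C4 and C9. C9 carries two methyl groups, C4 carries the chlorine and C1 carries the one hydrogen, and the double bond of the ring joins C1 and C4. The product `C[C:9](C)=[C:4](Cl)[CH:1]=[O:8]` has no ring. The former ring atoms form an open chain running O8, C1, C4, C9, with the chlorine on C4 and both methyl groups on C9.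

As drawn, from left to right, this step is a four-electron ring opening of a 2H-oxete.

Opening the ring means breaking O8-C9, the bond between the oxygen and the carbon with the two methyl groups, and this is the bond to watch along the path.

In what comes, energies are given in electronic energy at B3LYP-D3(BJ)/def2-SVP in the gas phase, unless something else is named, and a barrier is counted from the minimum at the reactant end of the path. Likewise, bond orders are Wiberg bond orders in the IAO basis.

Now the path itself. The path runs in one stage. Where in the stretch does O8-C9 reach the halfway mark? O8-C9 is half changed at 51% of the stretch of the path in which the bonds change. Where does the transition state lie? The transition state comes at 54% of that stretch. The atoms to look at there are O8 and C9: 54% into the stretch of the path in which the bonds change, the electronic energy at B3LYP-D3(BJ)/def2-SVP in the gas phase stands at 24.6 kcal/mol above the minimum at the reactant end of the path; O8-C9 is 2.07 Å long (bond order 0.43). How far has the bond change come at this saddle point? Judged by how far the bond change has come at the transition state, 55% (under 40% early, over 60% late), the transition state is central; the per cent of the stretch says where it lies on the way, which is another measure. How high does the path climb? The calculation gives a barrier in electronic energy above the minimum at the reactant end of the path at B3LYP-D3(BJ)/def2-SVP in the gas phase that comes to 24.6 kcal/mol. Beside it stands a barrier in electronic energy above the minimum at the reactant end of the path at ωB97M-V/def2-TZVP//B3LYP-D3(BJ)/def2-SVP in the gas phase that comes to 28.5 kcal/mol.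

Then O8-C9 is again the bond to look at: 97% into the stretch of the path in which the bonds change, the electronic energy at B3LYP-D3(BJ)/def2-SVP in the gas phase stands at 14.0 kcal/mol above the minimum at the reactant end of the path; O8-C9 is 2.42 Å long (bond order 0.12). The point at 97% of that stretch is not the path's end: its energy stands 41.1 kcal/mol above the minimum at the product end of the path. The computed step has a reaction energy in electronic energy between the minima at the two ends of the path at B3LYP-D3(BJ)/def2-SVP in the gas phase that comes to -27.1 kcal/mol.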